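Here is your step, start and end in one drawing. `[Pd+:3]<-1([C@H:6](C(=O)OC)[CH2:1]c2c(F)cc(-c3nc(sc3)N3C(=O)CS/C3=N\[H])c(Cl)c2)<-[P:4](CC[P:5]1(c1ccccc1)c1ccccc1)(c1ccccc1)c1ccccc1>>[PdH+:3]<-1<-2(<-[CH:6](=[CH:1]2c2cc(c(-c3csc(N4/C(=N/[H])SCC4=O)n3)cc2F)Cl)C(=O)OC)<-[P:5](CC[P:4]1(c1ccccc1)c1ccccc1)(c1ccccc1)c1ccccc1` Put your finger on the far end of the starting form, at the ring that holds a carbonyl, a methylene, a sulfur and a carbon bearing an imine whose nitrogen carries a hydrogen. The ring nitrogen leads you to a thiazole, and the thiazole leads you to a benzene ring bearing chlorine and fluorine. From that benzene ring you step to C1, which carries H1, then to C6, which carries a methyl ester, and from C6 you arrive at the metal, Pd3. What kind of step is this? The step is the loss of a beta hydrogen from a cationic palladium alkyl to the metal. Where do the shapes and figures come from? A neural network potential named OrbMol v2 produced coordinates and energies.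

What else sits on the metal? In the starting complex Pd3 carries bis(diphenylphosphino)ethane. What about the charge? The whole is a cation with one charge, computed without a counterion. Which atoms move? By the drawing, Pd3-H1 forms, and C1-H1 breaks; C1 joins Pd3 as part of the bound alkene.

What does the drawing leave open? First, does anything besides C6 touch the metal? At the start H1 and C1 are held by Pd3 in an agostic contact that is not drawn. How do the groups lie around the metal? On Pd3, C6 lies opposite P5 at the start and the former H1 opposite P4 at the end, and no rearranged form was calculated. And how does the alkene come out? The bound alkene ends with its two groups on opposite sides of the double bond.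

Now walk the three points, and follow the travelling atom first. C1-H1 goes from 1.17 Å at the outset to 1.70 Å at the top, and Pd3-H1 is 1.60 Å at the top and 1.57 Å at the finish. Turn next to the carbons. Pd3-C1 is 2.31 Å at the outset and 2.25 Å at the top, and at the top Pd3-C6 is 2.15 Å; it is 2.05 Å at the outset and 2.28 Å at the finish. C6-C1 moves from 1.50 Å at the outset to 1.41 Å at the top and to 1.37 Å at the finish. What do the phosphorus atoms do meanwhile? Pd3-P4 passes from 2.24 Å at the outset to 2.32 Å at the top and to 2.35 Å at the finish, and Pd3-P5 is 2.28 Å at the top, against 2.33 Å at the outset and 2.24 Å at the finish.

Now for the energies, and first their pedigree. OrbMol v2 aims to copy ωB97M-V/def2-TZVPD, and a small network trained at this level on similar steps corrected the electronic energies. Which scale are you reading? Gas-phase electronic energy is meant, measured from the starting form, unless said otherwise. On that scale the step meets a 4.1 kcal/mol barrier in electronic energy. A single initial conformer lies behind the barrier. Where does the step finish? End minus start is 0.8 kcal/mol in electronic energy, too little to call one the lower. Zero-point energy is left out of the electronic energies, while a hydrogen moves in this step.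

What happens when you turn to free energy? You read 3.0 kcal/mol as the free energy of activation at 298 K and one atmosphere (Grimme's treatment of low modes). In free energy at 298 K the end lies at 0.2 kcal/mol against the start. Thermal terms stem from the potential without the correction. And the rest of the cycle? Just this one step of the cycle was calculated.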